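To the forecaster the structures spoke at once of one molecule coming apart into two. The reaction as drawn is `OC[C@H:9]([C:4]#[CH:6])[CH:7]=[O:3]>>[O+:3]#[C-:7].OC[CH:9]=[C:4]=[CH2:6]`.

What do the drawings say? On the left, C7 is an aldehyde carbon that bears H7, is doubly bonded to O3 and hangs on C9. C9 also carries a hydroxymethyl group and the alkyne C4-C6, with C6 at its end. On the right stand carbon monoxide, made of C7 and O3, and an allene with the chain C9, C4, C6, in which C6 now holds the former H7. So C6-H7 forms, while C7-H7 and C9-C7 break.

How high should the barrier be? The forecaster pictured H7 passing from C7 to C6 through a ring of five atoms. It reasoned that C7-H7 would be a strong bond to give up. The forecaster thought that the linear carbon C6 would have to bend out of line to accept H7. It mistakenly judged that C9-C7 would be an ordinary single bond with nothing to weaken it, when in fact the bond is propargylic and is weakened by the neighbouring alkyne. The hydroxymethyl group was thought to be a spectator, and an alkyne should be a poorer acceptor of hydrogen than an alkene. From those costs the forecaster inferred a figure for the barrier.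

What should the saddle point look like? The forecaster reasoned that H7 would stand roughly midway, so C7-H7 should be clearly stretched. It expected C9-C7 to be stretched as well, since the carbonyl fragment should depart as the hydrogen moves. The forecaster concluded that the transition state would be central, with neither product yet formed.

Now the calculation. Unless something else is named, an energy here is an electronic energy at M06-2X/def2-TZVP on geometries from B3LYP-D3(BJ)/def2-SVP in the gas phase, and a barrier is counted from the minimum at the reactant end of the path. The step crosses a saddle point with a single imaginary frequency of 1304i cm-1, and the path has a single stage. The climb to that saddle point comes out as a barrier of 48.3 kcal/mol in electronic energy above the minimum at the reactant end of the path at M06-2X/def2-TZVP//B3LYP-D3(BJ)/def2-SVP in the gas phase. The blind forecast of 48.0 kcal/mol for the barrier in electronic energy above the minimum at the reactant end of the path at M06-2X/def2-TZVP//B3LYP-D3(BJ)/def2-SVP in the gas phase was 0.3 kcal/mol too low, which counts as a hit. The step as a whole has a reaction energy in electronic energy between the minima at the two ends of the path at M06-2X/def2-TZVP//B3LYP-D3(BJ)/def2-SVP in the gas phase that comes to -1.6 kcal/mol.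

Where does H7 stand on its way across? The calculation starts from a C7-H7 distance of 1.12 Å at the reactant end of the path and arrives at a C7-H7 distance of 1.40 Å at the transition state. As for this distance, the forecast of 1.45 Å for C7-H7 was 0.05 Å too long, which counts as a hit. On the receiving side, the optimised structures have a C6-H7 distance of 1.44 Å and a C6-H7 distance of 1.10 Å at the product end of the path. C6-H7 at the transition state, 1.44 Å, is longer than C7-H7, 1.40 Å.

And the carbon-carbon bond? The path opens with a C9-C7 distance of 1.53 Å at the reactant end of the path and comes to a C9-C7 distance of 2.00 Å at the transition state. The forecast of 2.15 Å for C9-C7 was 0.15 Å too long, which counts as a hit.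

Which bonds carry the motion over the saddle point? C6-H7 makes up 54% of the stretching of the three forming and breaking bonds in the imaginary mode, and C7-H7 makes up 45% of the stretching of the three forming and breaking bonds in the imaginary mode, while C9-C7 makes up 1% of the stretching of the three forming and breaking bonds in the imaginary mode.

What of the electrons? The bond orders are of Wiberg's kind, in the IAO basis and the charges are IAO charges, at B3LYP-D3(BJ)/def2-SVP. On C7 the calculation has a charge of 0.28 e on C7 at the reactant end of the path, beside a charge of 0.22 e on C7 at the transition state. On the carbon that receives the hydrogen it has a charge of -0.22 e on C6 at the reactant end of the path, beside a charge of -0.29 e on C6 at the transition state.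

How far have the bonds come? The saddle point has a bond order of 0.38 for C6-H7, a bond order of 0.50 for C7-H7 and a bond order of 0.48 for C9-C7. The bond order of C7-H7 at the transition state, 0.50, and that of C9-C7, 0.48, are about the same. The remaining three bonds on the list stand at a bond order of 2.18 for C7-O3 at the transition state, a bond order of 2.35 for C4-C6 and a bond order of 1.38 for C9-C4. Measured against both ends of the path, C6-H7 has made 41% of its change in bond order, and C7-H7 has made 44% of its change in bond order. For the carbon-carbon bond, C9-C7 has made 50% of its change in bond order. C7-H7 and C6-H7 are about equally far along at the transition state. The three forming and breaking bonds have made 45% of their change in bond order on average at the transition state, with a synchronicity of 0.95 at the transition state.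

That leaves the place of the saddle point on the path: the blind forecast that the transition state would be central holds: the transition state is central.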